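`N#C[C:5]#[N+:7][N-:6]c1ccccc1.[CH2:4]=[O:1]`

C5-O1 and N6-C4 are the two bonds you have to make in this step, and you find them in the reaction as drawn: `N#C[C:5]#[N+:7][N-:6]c1ccccc1.[CH2:4]=[O:1]>>N#C[C:5]1=[N:7][N:6](c2ccccc2)[CH2:4][O:1]1`. As drawn, from left to right, this step is a 1,3-dipolar cycloaddition of a nitrile imine to a carbonyl group. What are the two molecules? The nitrile imine `N#C[C:5]#[N+:7][N-:6]c1ccccc1` is an open chain: a cyano group on C5, a triple bond from C5 to N7, a single bond from N7 to N6, and a phenyl ring on N6. N7 carries the formal plus charge and N6 the formal minus charge. Its partner `[CH2:4]=[O:1]` is formaldehyde, in which C4 bears two hydrogens and a double bond to O1. Which end meets which? O1 joins C5, the carbon with the cyano group, and C4 joins N6, the nitrogen with the phenyl ring. What gives way? O1-C4 drops to a single bond, and C5-N7 drops from a triple to a double bond. The product `N#CC1=NN(c2ccccc2)CO1` has a new five-membered ring, and neither nitrogen in it carries a formal charge. Geometries from B3LYP-D3(BJ)/def2-SVP; on them electronic energies in the gas phase, barriers from the separated molecules. This step's barrier is 6.7 kcal/mol at M06-2X/def2-TZVP and 3.4 kcal/mol at ωB97M-V/def2-TZVP: it moves by -3.3 kcal/mol. Its class, 60 steps computed alike, has a median of -2.3 kcal/mol for that change, with eight of ten from -3.3 kcal/mol to -1.5 kcal/mol: this step lies at the lower edge of that span. Take what M06-2X/def2-TZVP gives for the barrier of a next step computed alike, add the class's median, and the result estimates the ωB97M-V/def2-TZVP barrier within an allowance of 1.0 kcal/mol: no fewer than eight of ten counted steps lay within the allowance. Taken as it is, this step's barrier at M06-2X/def2-TZVP misses the one at ωB97M-V/def2-TZVP by 3.3 kcal/mol; the sum with the median is 4.4 kcal/mol, 1.0 kcal/mol the distance left: within the allowance. This step does not belong to the 60 steps counted.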